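The frontier orbital energies of the two molecules are the opening question for the step `CC(=O)[C:1]#[N+:9][S-:2].N#CC[N:3]=[CH2:7]>>CC(=O)[C:1]1=[N:9][S:2][N:3](CC#N)[CH2:7]1`, in which partner A is `CC(=O)[C:1]#[N+:9][S-:2]`, which bears C1, S2 and N9, and partner B is `[CH2:7]=[N:3]CC#N`, which bears N3 and C7. The level is ωB97M-V/def2-TZVP//B3LYP-D3(BJ)/def2-SVP in the gas phase and the energies are given in free energy (harmonic, 1 atm), unless something else is named; a barrier is counted from the complex of the two partners. For the orbitals, the calculation places the HOMO of partner A at -6.5 eV at B3LYP-D3(BJ)/def2-SVP and the LUMO of partner A at -2.7 eV at B3LYP-D3(BJ)/def2-SVP. The second molecule offers the HOMO of partner B at -7.7 eV at B3LYP-D3(BJ)/def2-SVP and the LUMO of partner B at -0.9 eV at B3LYP-D3(BJ)/def2-SVP. Which filled orbital lies closer to which empty one? The gap from the HOMO of partner A to the LUMO of partner B at B3LYP-D3(BJ)/def2-SVP, 5.6 eV, is larger than the gap from the HOMO of partner B to the LUMO of partner A at B3LYP-D3(BJ)/def2-SVP, 5.0 eV.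

The step drawn here, read from left to right, is a 1,3-dipolar cycloaddition of a nitrile sulfide to an imine. This way round is computed here as a rival to the other one; whether partners of these two kinds take it in an experiment is not said here.

The drawing settles what has to happen. In partner A, C1 carries an acetyl group and is triply bonded to N9, which bears a formal positive charge; S2, at the far end, bears a formal negative charge. In partner B, N3 carries a cyanomethyl group and is doubly bonded to C7, a methylene end. Two bonds form: C1-C7 joins the two carbon ends, and S2-N3 joins sulfur to the imine nitrogen. In the drawing, C1-N9 is triple in partner A and double in the product, and C7-N3 drops to a single bond. The drawn product holds a five-membered ring.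

How far apart are the atoms of the new bonds at the saddle point? The optimised structure has C1-C7 at 2.04 Å and S2-N3 at 2.74 Å at the transition state. The finished ring has a C1-C7 distance of 1.52 Å at the product end of the path and an S2-N3 distance of 1.76 Å. How far has each bond come in electronic terms? Here, by bond order is meant the Wiberg bond order in the IAO basis, by charge the IAO charge, at B3LYP-D3(BJ)/def2-SVP. In these terms, the bond order of C1-C7 at the transition state, 0.37, is larger than that of S2-N3, 0.24. C1-C7 has covered 38% of the way to its product bond order at the transition state, and S2-N3 has covered 26% of the way to its product bond order. The two forming bonds have made 32% of their change in bond order on average, and the structure has a synchronicity of 0.81 at the transition state. The two drawn multiple bonds stand at a bond order of 2.04 for C1-N9 at the transition state and a bond order of 1.62 for C7-N3. Where on the path does this structure lie? The saddle point is early, and along the path the bonds change in one stage.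

Does charge shift at sulfur? S2 carries -0.04 e on S2 at the reactant end of the path and 0.14 e on S2 at the transition state. What does it cost to bend each partner into shape? The electronic distortion energy of partner A at B3LYP-D3(BJ)/def2-SVP in the gas phase, 16.7 kcal/mol, is larger than that of partner B, 7.6 kcal/mol. Against this cost stands an electronic interaction energy of -20.3 kcal/mol between the two distorted partners at the transition state at B3LYP-D3(BJ)/def2-SVP in the gas phase. The 16.7 kcal/mol of electronic energy to distort partner A, the 7.6 kcal/mol of electronic energy to distort partner B and the electronic interaction energy of -20.3 kcal/mol between them add up to the barrier of 4.0 kcal/mol in electronic energy above the separated molecules at B3LYP-D3(BJ)/def2-SVP in the gas phase.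

How high is the climb in free energy from the complex? The calculation gives a barrier of 20.1 kcal/mol in free energy (harmonic, 1 atm) above the complex of the two partners at ωB97M-V/def2-TZVP//B3LYP-D3(BJ)/def2-SVP in the gas phase. Where does the step end? The path closes with a reaction energy of -31.2 kcal/mol in free energy (harmonic, 1 atm) between the minima at the two ends of the path at ωB97M-V/def2-TZVP//B3LYP-D3(BJ)/def2-SVP in the gas phase.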